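In the reaction `CC(C)(C)c1ncc(C(=O)Nc2c(Cl)ccc(OC[CH:5]=[CH2:6])[c:3]2)nc1Cl>>CC(C)(C)c1ncc(C(=O)Nc2c(Cl)ccc3[c:3]2[CH2:6][CH:5]CO3)nc1Cl`, C3 is a ring carbon that carries no hydrogen and bears the radical. Its two ring neighbours carry the allyl ether oxygen and the amide nitrogen, and a chlorine sits on the ring carbon next to the nitrogen-bearing one. C6 is the terminal methylene of the allyl group, and C5 is its inner carbon, joined to the methylene next to oxygen. The new bond C6-C3 forms, and C6-C5 turns into a single bond. In the product the radical sits on C5.

As drawn, the step is a closure of a six-membered ring by an aryl radical on an allyl group.

From the structures one would expect a very reactive aryl radical and a strongly exothermic exchange of the alkene pi bond for a strong new carbon-carbon sigma bond. The forecaster reasoned that the transition state should be early, with a long forming bond. The forecaster expected some extra cost, since the short tether would have to bend for the radical orbital to reach C6. The amide nitrogen next to C3 should hardly change the barrier. The ring constraint should tighten the forming bond slightly.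

For the forming bond, the computation yields a C6-C3 distance of 2.32 Å in the transition state. The forecast of 2.32 Å for C6-C3 came out right to the printed digit. For the alkene bond, the optimised structures have C6-C5 at 1.32 Å at the start of the path, C6-C5 at 1.35 Å in the transition state and C6-C5 at 1.48 Å at the path's end. The new bond stands at C6-C3 at 1.51 Å at the end of the path.

Both geometries and energies were obtained with OrbMol v2 (a neural network potential). For the energies, the scale is gas-phase electronic energy, from the minimum on the reactant side. The ring closure has a 7.8 kcal/mol barrier. The blind guess of 7.0 kcal/mol for the barrier came out 0.8 kcal/mol too low. The step closes with a reaction energy of -35.8 kcal/mol, between the minima at either end. The path was traced from one initial conformer. The potential was built to copy ωB97M-V/def2-TZVPD.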